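Start with the groups that sit on and next to the reacting atoms in this step: `C[C:1](=[O:9])[O:8][C@:2](C)(C=O)[CH3:3]>>C[C:1]([OH:9])=[O:8].C[C:2](C=O)=[CH2:3]`. The step drawn here, read from left to right, is an ester pyrolysis (syn elimination of an acid from a carboxylic or carbonic ester).

Read the left side with me, `C[C:1](=[O:9])[O:8][C@:2](C)(C=O)[CH3:3]`. What sits on C2? Four groups, and you find no hydrogen among them: O8 of the ester group, a formyl group, a plain methyl group, and the methyl carbon C3, which carries H3 and two further hydrogens. The formyl group stands directly on C2, the carbon that bears the ester oxygen. And on the other side of O8? There you meet C1, the carbonyl carbon of an acetyl group, with O9 doubly bonded to it and a methyl group as its third neighbour. The reactant is thus the acetate of a tertiary alcohol that also carries an aldehyde group.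

Which bonds change? Two break, H3-C3 and C2-O8, and one forms, H3-O9. Where does H3 go, then? From C3 to O9, the carbonyl oxygen of the ester group. Three further bonds change their order: C3-C2 rises to a double bond, O8-C1 rises to a double bond, and C1-O9 drops to a single bond. At the saddle point, the reacting atoms form a ring of six atoms: C1, O8, C2, C3, H3 and O9.

What is new in the products? You get a carboxylic acid group in `CC(=O)O` and, in `C=C(C)C=O`, a carbon-carbon double bond right beside the formyl group.

Barriers from the reactant at its lowest located minimum, in electronic energy, in the gas phase, on geometries optimised at B3LYP-D3(BJ)/def2-SVP. -2.8 kcal/mol: by so much this step's barrier moves from M06-2X/def2-TZVP, 52.1 kcal/mol, to ωB97M-V/def2-TZVP, 49.3 kcal/mol. In its class, 151 steps computed alike, the same change comes to -2.5 kcal/mol in the median and to between -2.8 kcal/mol and -1.5 kcal/mol in eight of ten: this step lies at the lower edge of that span. The barrier at M06-2X/def2-TZVP with the class's median added came within 1.0 kcal/mol of the barrier at ωB97M-V/def2-TZVP in eight of ten or more of these steps: allow for as much on a next step of the class. For this step too the sum came within the allowance: 49.6 kcal/mol, 0.3 kcal/mol from its barrier at ωB97M-V/def2-TZVP; with nothing added the two barriers lie 2.8 kcal/mol apart; this step is one of the 151 steps counted.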